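What can be read off the drawing before any number is asked for? The reactant `C[C@:5]12O[C@H:8]1[C@H:7]2[CH:1]=O` holds two three-membered rings that share one edge. C5, C7 and C8 make up the carbon ring, and the ring oxygen bridges C5 and C8. C5 carries a methyl group, C7 carries the formyl group through C1, and C8 carries only a hydrogen. The product `C[C@:5]1([CH:1]=O)O[CH:8]=[CH:7]1` is a four-membered ring of C5, the oxygen, C8 and C7. To get from one to the other, C5-C8 breaks, C7-C1 breaks and C5-C1 forms. The bond C8-C7 rises to a double bond. The formyl carbon thus moves from C7 to its neighbour C5, and the reacting atoms C1, C5, C8 and C7 make a ring of four atoms at the transition state.

What would one expect from the structures alone? The forecaster reasoned that the shared edge of the two small rings should be weak and should stretch at the outset. It reasoned that the transition state would therefore come early, with the formyl group still bound to its old partner. The migration was expected as a second stage on the descent beyond the summit. Within that migration the forecaster argued that C7-C1 should loosen before C5-C1 could close, on the mistaken premise that the formyl carbon would have to leave one partner before taking up the next, when in fact a migrating carbon can bridge both. The forecaster judged that cleaving such an edge should cost well below what an ordinary bond between two carbons costs.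

Each of these claims needs a number, and the numbers need their conventions. For energies, the level is B3LYP-D3(BJ)/def2-SVP in the gas phase and the energies are given in electronic energy, unless something else is named; a barrier is counted from the minimum at the reactant end of the path. For the bonds, charges are IAO charges and bond orders are Wiberg bond orders in the IAO basis.

The opening question is where the formyl carbon stands while the shared edge is being stretched. In the calculation, at 24% of the stretch of the path in which the bonds change the electronic energy at B3LYP-D3(BJ)/def2-SVP in the gas phase is 38.7 kcal/mol above the minimum at the reactant end of the path, with C5-C1 at 1.94 Å (bond order 0.32), C5-C8 at 1.57 Å (0.73), C7-C1 at 1.51 Å (0.95).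

Next, where is the summit, and how high is it? On the location, the transition state lies at 44% of the stretch of the path in which the bonds change. The climb to it comes out as a 47.6 kcal/mol barrier in electronic energy above the minimum at the reactant end of the path at B3LYP-D3(BJ)/def2-SVP in the gas phase. A second energy on the same geometry yields a 44.7 kcal/mol barrier in electronic energy above the minimum at the reactant end of the path at ωB97M-V/def2-TZVP//B3LYP-D3(BJ)/def2-SVP in the gas phase. Against that height, the blind forecast of 22.0 kcal/mol for the barrier in electronic energy above the minimum at the reactant end of the path at B3LYP-D3(BJ)/def2-SVP in the gas phase came out 25.6 kcal/mol too low. The blind forecast that the transition state would be early does not hold: judged by how far the bond changes have come, the transition state is central.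

What do the three bonds look like just beyond the summit? The thing to watch is the old bond of the formyl group beside the new one. There, at 51% of the stretch of the path in which the bonds change the electronic energy at B3LYP-D3(BJ)/def2-SVP in the gas phase is 46.0 kcal/mol above the minimum at the reactant end of the path, with C5-C1 at 1.67 Å (bond order 0.72), C5-C8 at 1.77 Å (0.33), C7-C1 at 1.62 Å (0.73).

That leaves the sequence, which a sceptic wants as positions along the path. For the new bond, C5-C1 reaches half of its change at 35% of the stretch of the path in which the bonds change. For the old bond of the formyl group, C7-C1 reaches half of its change at 69% of that stretch. As to the two bonds that break, along the path C5-C8 changes before C7-C1. Concerning the migration itself, the blind forecast that C7-C1 would change before C5-C1 along the path does not hold: along the path C5-C1 changes before C7-C1. On the number of stages, the forecast that the path would run in two stages does not hold: along the path the bonds change in one stage.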